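Let us take this case slowly, and you start where you always start, with the drawings. One partner is the azide `N#CC[N:8]=[N+:1]=[N-:7]`. Its three nitrogens stand in a row: N8, then N1, then N7. N8 carries a methylene group that in turn bears a cyano group. N1 is drawn with a positive formal charge, N7 at the open end with a negative one. The other partner is the alkene `COB(OC)[CH:5]=[CH2:2]`. C5 carries a boron atom with two methoxy groups on it. C2 is a plain methylene end.

Now look at the product, `COB(OC)[C@H:5]1[N:7]=[N:1][N:8](CC#N)[CH2:2]1`. What has been made? A ring of five atoms: three nitrogens and two carbons. Read round it and you see which contacts are new. N8-C2 forms, and N7-C5 forms. So the substituted nitrogen is joined to the methylene end of the alkene, and the open nitrogen end to the carbon that bears boron. C2-C5 drops to a single bond, and so does N8-N1. At the saddle point the reacting atoms N8, N1, N7, C5 and C2 form a ring of five atoms.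

That leaves you with questions which the drawings do not answer. Where on the path does the transition state lie? How far have the two new bonds come there? How high is the climb? And do the bonds change in one go or in several?

Two conventions before we walk the path. On the bookkeeping of the bonds, charges are IAO charges and bond orders are Wiberg bond orders in the IAO basis. On the energies, unless something else is named, an energy here is an electronic energy at B3LYP-D3(BJ)/def2-SVP in the gas phase, and a barrier is counted from the complex of the two partners.

Take the question of shape to begin with: along the path the bonds change in one stage. Where is the top? In the calculation, the transition state lies at 43% of the stretch of the path in which the bonds change. Keep your eye on the two nitrogen-carbon contacts at that place, on their lengths and on their bond orders: 43% into the stretch of the path in which the bonds change, the electronic energy at B3LYP-D3(BJ)/def2-SVP in the gas phase stands at 16.5 kcal/mol above the complex of the two partners; N8-C2 is 2.13 Å long (bond order 0.33), N7-C5 is 2.25 Å long (0.30). How do the two new bonds compare at this spot? By the computed bond orders, N8-C2 and N7-C5 are about equally far along at the transition state. And what kind of saddle point is this? Here judged by how far the bond changes have come, the transition state is early.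

Now move on past the top, toward the ring. What do you look at next? The same two contacts again, and the energy beside them: 74% into the stretch of the path in which the bonds change, the electronic energy at B3LYP-D3(BJ)/def2-SVP in the gas phase stands at 4.1 kcal/mol above the complex of the two partners; N8-C2 is 1.76 Å long (bond order 0.75), N7-C5 is 1.92 Å long (0.69).

There remains the height of the climb itself. How high is it? The path we have walked has a barrier in electronic energy above the complex of the two partners at B3LYP-D3(BJ)/def2-SVP in the gas phase that comes to 16.5 kcal/mol. On the same geometries, the second method yields a barrier in electronic energy above the complex of the two partners at ωB97M-V/def2-TZVP//B3LYP-D3(BJ)/def2-SVP in the gas phase that comes to 20.5 kcal/mol.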